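How high is the barrier of this step at each of four levels of theory, and what is the shift of each level against the level at which the geometry was found?

The structures as drawn, `F/[CH:1]=[C:3](c1ccccc1)/[CH:2]=[CH:4]\[CH:9]=[CH:11]/[CH3:6]>>F[CH2:1]/[C:3](c1ccccc1)=[CH:2]\[CH:4]=[CH:9]/[CH:11]=[CH2:6]`, put a fluorine atom on C1 and a phenyl group on the neighbouring C3, while C6, a methyl carbon, stands at the far end of the chain, joined to C11. Between these two ends, double and single bonds alternate along C3, C2, C4, C9 and C11. The H6-C6 bond breaks and the H6-C1 bond forms, which turns C6 into a methylene end and gives C1 a second hydrogen. In the same step, C3-C1, C4-C2 and C11-C9 each drop to a single bond, and C2-C3, C9-C4 and C6-C11 each rise to a double bond.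

As drawn, from left to right, this step is a [1,7]-sigmatropic hydrogen shift.

The saddle point and the minima on both sides were optimised at B3LYP-D3(BJ)/def2-SVP, and every other level here is a single point on those geometries. What are the barrier and the reaction energy at the level of the geometry itself?

Unless something else is named, an energy here is an electronic energy at B3LYP-D3(BJ)/def2-SVP in the gas phase, and a barrier is counted from the reactant at its lowest located minimum. The calculation gives a barrier in electronic energy above the reactant at its lowest located minimum at B3LYP-D3(BJ)/def2-SVP in the gas phase that comes to 22.9 kcal/mol. Beside it stands a 0.0 kcal/mol reaction energy in electronic energy between the separate, relaxed molecules of the two sides at B3LYP-D3(BJ)/def2-SVP in the gas phase.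

What does another basis set give? The next level to take is B3LYP-D3(BJ)/6-31G(d). Its single points yield a barrier in electronic energy above the reactant at its lowest located minimum at B3LYP-D3(BJ)/6-31G(d)//B3LYP-D3(BJ)/def2-SVP in the gas phase that comes to 24.5 kcal/mol. For the two sides they yield a 0.2 kcal/mol reaction energy in electronic energy between the separate, relaxed molecules of the two sides at B3LYP-D3(BJ)/6-31G(d)//B3LYP-D3(BJ)/def2-SVP in the gas phase. In electronic energy in the gas phase, the change from B3LYP-D3(BJ)/def2-SVP to B3LYP-D3(BJ)/6-31G(d)//B3LYP-D3(BJ)/def2-SVP raises the barrier, counted from the reactant at its lowest located minimum, by 1.5 kcal/mol.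

What does another functional give on the basis set of the geometry's level? That question goes to PBE0-D3(BJ)/def2-SVP. Here the step has a barrier in electronic energy above the reactant at its lowest located minimum at PBE0-D3(BJ)/def2-SVP//B3LYP-D3(BJ)/def2-SVP in the gas phase that comes to 21.6 kcal/mol. Its two sides are separated by a 1.0 kcal/mol reaction energy in electronic energy between the separate, relaxed molecules of the two sides at PBE0-D3(BJ)/def2-SVP//B3LYP-D3(BJ)/def2-SVP in the gas phase. In electronic energy in the gas phase, the change from B3LYP-D3(BJ)/def2-SVP to PBE0-D3(BJ)/def2-SVP//B3LYP-D3(BJ)/def2-SVP lowers the barrier, counted from the reactant at its lowest located minimum, by 1.3 kcal/mol.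

The remaining level, M06-2X/6-311+G(d,p), differs in functional and basis set alike. What does it give? The single points come to a barrier in electronic energy above the reactant at its lowest located minimum at M06-2X/6-311+G(d,p)//B3LYP-D3(BJ)/def2-SVP in the gas phase that comes to 27.2 kcal/mol. For the two sides the calculation has a -0.4 kcal/mol reaction energy in electronic energy between the separate, relaxed molecules of the two sides at M06-2X/6-311+G(d,p)//B3LYP-D3(BJ)/def2-SVP in the gas phase. In electronic energy in the gas phase, the change from B3LYP-D3(BJ)/def2-SVP to M06-2X/6-311+G(d,p)//B3LYP-D3(BJ)/def2-SVP raises the barrier, counted from the reactant at its lowest located minimum, by 4.3 kcal/mol.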